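Start with the groups on and next to the reacting atoms in `C/C(c1ccncc1)=[C:7]1\[CH2:6][C:3](=O)[O:4]1>>CC(c1ccncc1)=[C:7]=[CH2:6].O=[C:3]=[O:4]`. The step drawn here, read from left to right, is a loss of carbon dioxide from a 4-alkylidene beta-lactone to an allene. What do you find on each atom? C7 carries a double bond out of the ring to a carbon that bears a methyl group and a pyridine ring, attached through the ring carbon opposite the nitrogen. C6 is a methylene group with two hydrogens. C3 is the carbonyl carbon, its carbonyl oxygen standing outside the ring. O4 is the ester oxygen, joined to both C3 and C7. These four atoms, C7, C6, C3 and O4, make a ring of four atoms. Which bonds have to change? Two bonds break, C6-C3 and O4-C7, and these two ring bonds share no atom. What is new in the products? C6-C7 rises to a double bond, and C7 now bears two double bonds, with C6 as a methylene end. C3-O4 rises to a double bond, and C3 now bears two doubly bonded oxygens as carbon dioxide. The geometries come from B3LYP-D3(BJ)/def2-SVP; the barriers, electronic energies in the gas phase, count from the reactant at its lowest located minimum. This step's barrier is 49.7 kcal/mol at B3LYP-D3(BJ)/def2-SVP and 53.8 kcal/mol at ωB97M-V/def2-TZVP: it moves by +4.1 kcal/mol. Of its class 60 steps are computed alike: for them that move has a median of +3.9 kcal/mol, and eight of ten lie between +3.3 kcal/mol and +4.5 kcal/mol: this step lies inside that span. For a next step computed alike expect the barrier at ωB97M-V/def2-TZVP within 0.6 kcal/mol of its barrier at B3LYP-D3(BJ)/def2-SVP plus the class's median: eight of ten or more of the counted steps lay inside. If nothing is added, this step's barrier at B3LYP-D3(BJ)/def2-SVP is 4.1 kcal/mol off the one at ωB97M-V/def2-TZVP; the sum with the median, 53.6 kcal/mol, is 0.2 kcal/mol off, within the allowance. This step belongs to the 60 steps counted.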